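`CO[C:5]([O:9][CH2:6][C:8](c1ccccc1)=[CH2:3])=[S:1]>>CO[C:5](=[O:9])[S:1][CH2:3][C:8](c1ccccc1)=[CH2:6]`

`CO[C:5]([O:9][CH2:6][C:8](O[Si](C)(C)C)=[CH2:3])=[S:1]>>CO[C:5](=[O:9])[S:1][CH2:3][C:8](O[Si](C)(C)C)=[CH2:6]`

Taken from left to right as drawn, each of the two reactions is a [3,3] rearrangement of an O-allylic thiono compound to the S-allylic thiolo compound, drawn as one step.

The phenyl member and the trimethylsiloxy member share the same six labelled atoms, S1, C5, O9, C6, C8 and C3, and the same methoxy group on C5. The left-hand side of each reaction is the thiono compound: C5 has a double bond to S1 and a single bond to O9, O9 is bonded to the methylene carbon C6, C6 is bonded to C8, and C8 has a double bond to the terminal carbon C3. The right-hand side of each is the thiolo compound, with the chain attached to C5 through S1. S1-C3 is the new bond on the right-hand side, and O9-C6 is lost. C5-O9 rises to a double bond, and S1-C5 drops to a single bond. C6-C8 rises to a double bond, and C8-C3 drops to a single bond, which leaves C6 as the terminal carbon. The one group changed is the group on C8: a phenyl group in the phenyl member, a trimethylsiloxy group, bonded through its oxygen, in the trimethylsiloxy member. On each side this group is bonded to C8, an atom of C6-C8 and C8-C3 that lies next to C3 and C6, the carbon ends of S1-C3 and O9-C6.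

Either member's reaction energy is a difference between the reactant and the product, each at its lowest located minimum: right-hand side less left-hand side; neither kind of energy has structures of its own: structures and harmonic frequencies are those of B3LYP-D3(BJ)/def2-SVP; reaction energies are ranked with their signs, the more negative being the lower, and not ranked at 1.0 kcal/mol or less apart; only the kind of energy changes; level and medium stay B3LYP-D3(BJ)/def2-SVP and the gas phase; free energy is meant at 298.15 K, with each molecule as an ideal gas at 1 atm. The phenyl member has a reaction energy of -15.3 kcal/mol in electronic energy, the trimethylsiloxy member one of -16.6 kcal/mol: the trimethylsiloxy member is lower in reaction energy by 1.3 kcal/mol. In free energy the phenyl member shows a reaction energy of -15.8 kcal/mol, the trimethylsiloxy member one of -17.3 kcal/mol; the difference comes to 1.5 kcal/mol, and the lower value belongs to the trimethylsiloxy member. The difference, the trimethylsiloxy member's reaction energy less the phenyl member's, is what a formal exchange would cost or give: the trimethylsiloxy member's reaction forwards together with the phenyl member's backwards. The step from electronic energy to free energy changes the reaction energy of the phenyl member by -0.5 kcal/mol and that of the trimethylsiloxy member by -0.7 kcal/mol; the difference was -1.3 kcal/mol and becomes -1.5 kcal/mol: a change of 0.2 kcal/mol. For this class the count runs over 155 pairs, which draw on 135 reactions: a reaction energy shifts by 0.9 kcal/mol in the median, a difference by 0.6 kcal/mol (sizes only); eight in ten differences change by 1.2 kcal/mol at most; 72 pairs can be ranked in electronic energy, and in free energy the ranking is unchanged in 55, reversed in 1 and lost, as too close, in 16; this pair was itself counted for the class. If a pair is a new one of this class, estimate the difference in free energy by the one in electronic energy; eight times out of ten the two lie within 1.2 kcal/mol; in 55 of the 72 ranked pairs the lower member stays the same; single reaction energies are shifted more, but less than twice as much: 0.9 kcal/mol against 0.6 kcal/mol in the median; agreement between the two settings is counted; the accuracy of the harmonic treatment is a separate matter. Carried over unchanged, this pair's difference would be off by 0.2 kcal/mol, within the 1.2 kcal/mol allowed; the ranking is the same both times: the trimethylsiloxy member lies lower in electronic energy and in free energy.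

How often such an estimate holds was counted on some computed cases of the class; for further cases it may hold less often.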